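Student: How do I work out, from the drawn structures alone, how high the barrier of this rearrangement is and where its transition state stands?

Here is the problem as it is set. Take the step `C[C:5](N)([C-:9]=[NH2+:4])/[C:6](N)=C\N>>C/[C:5](N)=[C:9](\[C:6](N)=C/N)[NH2:4]`. What is the barrier, and is the transition state early, central or late? On the convention of the answer: the level is B3LYP-D3/TZVP in the gas phase and the energies are given in electronic energy, unless something else is named; a barrier is counted from the reactant as the data set optimised it on its own. The saddle point and the energies, at B3LYP-D3/TZVP, come from the RGD1 data set, which assigned the saddle point to this reaction with a trained classifier and reports no path followed from it at a DFT level; ours, on the data set's geometries, are the bond orders and charges, at B3LYP-D3(BJ)/def2-SVP. The data set lists this step in the opposite direction: the side told here as the reactant is the one that it lists as the product, and the barrier told here is counted from the data set's own energies of the saddle point and of that side.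

Let us read the structures before any number. In the reactant C5 is a saturated carbon with four neighbours: a methyl group, an amino group, C9 and C6. C9 is drawn with a negative formal charge and a double bond to N4, which is drawn with a positive one. C6 is an alkene carbon that bears an amino group of its own. In the product C6 is bonded to C9, C5 and C9 are drawn with a double bond between them, and N4 is a plain amino group on C9. So C6-C5 breaks and C9-C6 forms. C5, C9 and C6 are the reacting atoms, and at the saddle point they make a ring of three atoms.

Now, what would one expect? The forecaster pictured C9 as a carbene carbon stabilised by the lone pair of its amino nitrogen. It reasoned that this donation should make C9 a weaker electrophile than a bare carbene carbon, so the climb should stand above the very small values of unstabilised carbene shifts. The forecaster argued that C6 should nonetheless migrate readily, since it could bridge C5 and C9 with its pi system and should be made electron-rich by its amino group, though this last premise is mistaken: the amino group that enriches C6 is the one on the other alkene carbon. It thought that the amino group on C5 would steady the positive character left there. The forecaster expected a strong release of energy from the conjugated aminodiene. It concluded that the breaking bond should be stretched only moderately and that the forming bond should still be long, in an unsymmetrical triangle.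

How high is the climb? The calculation gives a 16.0 kcal/mol barrier in electronic energy at B3LYP-D3/TZVP in the gas phase (above the reactant as the data set optimised it on its own). On the barrier: the blind forecast of 15.0 kcal/mol for the barrier in electronic energy at B3LYP-D3/TZVP in the gas phase (above the reactant as the data set optimised it on its own) was 1.0 kcal/mol too low, which counts as a hit. For the balance between the two sides the calculation gives a reaction energy of -43.0 kcal/mol in electronic energy at B3LYP-D3/TZVP in the gas phase (between the molecules of the two sides, each as the data set optimised it on its own). For the way back the calculation gives a reverse barrier of 59.1 kcal/mol in electronic energy at B3LYP-D3/TZVP in the gas phase (above the product as the data set optimised it on its own).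

What does the triangle look like? In the calculated geometry, C6-C5 at the transition state, 1.76 Å, and C9-C6, 1.74 Å, are about the same. On the breaking bond: the blind forecast of 1.85 Å for C6-C5 at the transition state was 0.09 Å too long, which counts as a hit. On the forming bond: the forecast of 1.95 Å for C9-C6 was 0.21 Å too long.

How far has each bond come? A word on the measure is needed here: bond orders are Wiberg bond orders in the IAO basis and charges are IAO charges, at B3LYP-D3(BJ)/def2-SVP on the data set's geometries. The calculation gives a bond order of 0.57 for C6-C5 at the transition state and a bond order of 0.59 for C9-C6. As shares of the whole change: C6-C5 has made 40% of its change in bond order, and C9-C6 has made 57% of its change in bond order. The other two bonds of C9 show a bond order of 1.19 for C9-N4 and a bond order of 1.16 for C9-C5. On the position of the saddle point: on average the two forming and breaking bonds stand at 48% of their change in bond order.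

The answer: a barrier of 16.0 kcal/mol in electronic energy at B3LYP-D3/TZVP in the gas phase (above the reactant as the data set optimised it on its own); a central transition state.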